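Which bonds change in the step `C/[C:3](=[CH:9]/N)[NH:6][C:5](=O)O>>[H]/[N:6]=[C:3](\C)[CH:9](N)[C:5](=O)O`, and what does the calculation say of its barrier? C5-C9 forms and N6-C5 breaks within one molecule, with no partner, so reactant and product are isomers. What is called its class here: steps of two public data sets, computed anew, whose bonds form, break and change in order between the same elements and in the same pattern as this one's. The reactant is a carbamic acid whose nitrogen, N6, stands on a carbon-carbon double bond. N6 bears one hydrogen and links C5 to C3. C5 is the carboxyl carbon, with a doubly bonded oxygen and a hydroxyl group. C3 bears a methyl group and is doubly bonded to C9, and C9 bears one hydrogen and an amino group. The molecule is an open chain as drawn, and it carries no formal charge. In the step, C5 takes both its oxygens with it from N6 to C9, the other end of the double bond. N6-C3 rises to a double bond and C3-C9 drops to a single bond. The methyl group, the amino group and the hydrogens on N6 and C9 stay where they are drawn, and none of their bonds stands among those that change. At the saddle point, the reacting atoms C5, N6, C3 and C9 form a ring of four atoms. The product is an imine and also an amino acid: the new bond puts the carboxyl group on C9, which now bears it beside the amino group and the hydrogen, and N6 now bears its hydrogen and the new double bond to C3. Barriers from the minimum at the reactant end of the path, in electronic energy, in the gas phase, on geometries optimised at B3LYP-D3(BJ)/def2-SVP. -0.5 kcal/mol: by so much this step's barrier moves from B3LYP/def2-SVP, 68.3 kcal/mol, to B3LYP-D3(BJ)/def2-SVP, 67.8 kcal/mol. The class's own record, 196 steps computed alike: a median move of -0.1 kcal/mol, eight of ten from -1.3 kcal/mol to +0.7 kcal/mol: this step lies inside that span. A small median move, -0.1 kcal/mol: what counts on a next step of this class computed alike is the allowance, 1.2 kcal/mol around the barrier at B3LYP/def2-SVP with the median added: it held in eight of ten or more of these steps. This step's own sum, 68.2 kcal/mol, misses its barrier at B3LYP-D3(BJ)/def2-SVP by 0.4 kcal/mol: within the allowance; without the median added the miss is 0.5 kcal/mol; this step is itself among the 196 steps counted.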